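`CC/[CH:5]=[N+:9](/C)[O-:3].CNC(=O)[CH:6]=[CH2:8]`

How high is the barrier of this step, when I keep finding several different numbers for one and the same saddle point?

Begin with the ring of atoms in which the bonds change: five atoms, C5, N9 and O3 from one partner and C6 and C8 from the other, in the step `CC/[CH:5]=[N+:9](/C)[O-:3].CNC(=O)[CH:6]=[CH2:8]>>CC[C@H:5]1[N:9](C)[O:3][C@H:6](C(=O)NC)[CH2:8]1`. As drawn, from left to right, this step is a 1,3-dipolar cycloaddition of a nitrone to an alkene. Read the structures atom by atom. C5 carries an ethyl group and is double-bonded to N9, which bears the positive charge, a methyl group and O3, the atom with the negative charge. C6 carries the methylcarbamoyl group, and C8 is the methylene end of the alkene. Two bonds form, C5-C8 and O3-C6. C5-N9 drops to a single bond. C8-C6 drops to a single bond too. The saddle point we are talking about is endo, with the amide carbonyl group s-cis to the reacting C8-C6 double bond.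

Now your question splits in two. From which point on the path is the climb counted? And what becomes of the number when the same structures are evaluated by another method?

We need one number to start from. What follows is electronic energy at ωB97M-V/def2-TZVP on geometries from B3LYP-D3(BJ)/def2-SVP in the gas phase, with each barrier counted from the separated molecules, wherever nothing else is named. On that footing the step has a 9.0 kcal/mol barrier above the separated molecules, in electronic energy at ωB97M-V/def2-TZVP//B3LYP-D3(BJ)/def2-SVP in the gas phase.

Take the starting point next. The same saddle point also has an 18.0 kcal/mol barrier above the complex of the two partners, in electronic energy at ωB97M-V/def2-TZVP//B3LYP-D3(BJ)/def2-SVP in the gas phase. How far apart do the two zeros lie? Counted from the complex of the two partners the barrier in electronic energy at B3LYP-D3(BJ)/def2-SVP in the gas phase is 11.7 kcal/mol higher than counted from the separated molecules. The depth of the complex is no sharp number here: in a double-zeta basis close partners borrow each other's basis functions, and that lowers both the complex and the transition state by a few kcal/mol against the separated molecules.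

Now keep every geometry fixed and change only the method that evaluates the energy. What happens to the barrier then? One set of structures, the saddle point and the minima on both sides as optimised at B3LYP-D3(BJ)/def2-SVP, gives a barrier in electronic energy above the separated molecules in the gas phase of 2.2 kcal/mol at B3LYP-D3(BJ)/def2-SVP, 10.2 kcal/mol at M06-2X/def2-TZVP, 8.5 kcal/mol at ωB97X-D/6-311+G(d,p), 4.5 kcal/mol at ωB97X-D/def2-SVP and 9.0 kcal/mol at ωB97M-V/def2-TZVP.

Measure each of these against the method that produced the geometries. One comparison keeps the basis set of the geometries and replaces the functional alone: in electronic energy in the gas phase, the change from B3LYP-D3(BJ)/def2-SVP to ωB97X-D/def2-SVP//B3LYP-D3(BJ)/def2-SVP raises the barrier, counted from the separated molecules, by 2.3 kcal/mol. With functional and basis set both replaced, in electronic energy in the gas phase, the change from B3LYP-D3(BJ)/def2-SVP to M06-2X/def2-TZVP//B3LYP-D3(BJ)/def2-SVP raises the barrier, counted from the separated molecules, by 8.0 kcal/mol. Replacing both once again, in electronic energy in the gas phase, the change from B3LYP-D3(BJ)/def2-SVP to ωB97X-D/6-311+G(d,p)//B3LYP-D3(BJ)/def2-SVP raises the barrier, counted from the separated molecules, by 6.3 kcal/mol.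

Where does the step lead? It ends at the ring of `CC[C@@H]1C[C@@H](C(=O)NC)ON1C`. The step has a -26.3 kcal/mol reaction energy between the minima at the two ends of the path, in electronic energy at ωB97M-V/def2-TZVP//B3LYP-D3(BJ)/def2-SVP in the gas phase. The path shows a -20.5 kcal/mol reaction energy between the minima at the two ends of the path, in electronic energy at B3LYP-D3(BJ)/def2-SVP in the gas phase.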